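Question: for the reaction `O[CH:2]=[O:3].O[CH2:5][CH2:9][NH2:4]>>O[CH:2]([OH:3])[CH2:5]O.[NH:4]=[CH2:9]`, what did a forecast made from the structures alone say about the barrier, the changing bonds and the look of the transition state, and what does the calculation give for each?

The forecaster could see the two reactants, `O[CH:2]=[O:3]` and `O[CH2:5][CH2:9][NH2:4]`, the two products, `O[CH:2]([OH:3])[CH2:5]O` and `[NH:4]=[CH2:9]`, and the bonds that change. It could see no energy, no distance and no bond order of the calculation. The drawn structures tell this much. C5-C2 forms and H4-O3 forms. C5-C9 breaks and N4-H4 breaks. C9-N4 rises to a double bond, and C2-O3 drops to a single bond. The reacting atoms C2, O3, H4, N4, C9 and C5 form a ring of six atoms at the transition state.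

The forecaster reasoned that giving up a carbon-carbon single bond is costly. It weighed the bonds lost against the bonds gained and expected the weaker pi part of the new carbon-nitrogen double bond to offset what the new oxygen-hydrogen bond brings. On that balance the forecaster concluded that the transition state would be late. With no stabilisation of charge at hand, the forecaster argued that a thermal cleavage of a carbon-carbon bond in such a ring should carry a correspondingly costly barrier. For a transition state of that kind it expected C5-C9 to be greatly stretched. It pictured H4 between N4 and O3 and guessed an H4-O3 distance to suit.

The saddle point and the energies are the RGD1 data set's: electronic energies at B3LYP-D3/TZVP in the gas phase, each side as the set optimised it, each molecule on its own. The set assigned the saddle point to this reaction with a trained classifier and reports no path followed from it at a DFT level. Bond orders (Wiberg, IAO basis) and IAO charges are ours, at B3LYP-D3(BJ)/def2-SVP on the set's geometries.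

The geometry of the ring comes first. For the breaking carbon-carbon bond the optimised saddle point has a C5-C9 distance of 2.58 Å at the transition state. The forecast of 2.15 Å for C5-C9 is 0.43 Å shorter than the calculated value. The hydrogen is the next thing to ask about: the structure shows an H4-O3 distance of 1.59 Å, with an N4-H4 distance of 1.07 Å. On that oxygen-hydrogen contact, the forecast of 1.35 Å for H4-O3 is 0.24 Å shorter than the calculated value. The new carbon-carbon bond appears with a C5-C2 distance of 2.12 Å.

How far has each bond come in bond order? For the two carbon-carbon bonds, C5-C9 stands at 77% of its change in bond order, and C5-C2 stands at 47% of its change in bond order. For the two bonds to hydrogen, N4-H4 stands at 24% of its change in bond order, and H4-O3 stands at 19% of its change in bond order. The two bonds that only change their order show a C9-N4 bond order of 1.62 and a C2-O3 bond order of 1.48. On average the four forming and breaking bonds stand at 42% of their change in bond order, and the calculation assigns a synchronicity of 0.68 at the transition state. As to where the saddle point stands between the two sides, the blind forecast that the transition state would be late does not hold: the transition state is central.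

Now the energies. The step comes with a 19.6 kcal/mol reaction energy. The back reaction has a reverse barrier of 49.9 kcal/mol above the separate products. In the forward direction the calculation finds a 69.5 kcal/mol barrier above the separate reactants. The blind forecast of 60.0 kcal/mol for the barrier lies 9.5 kcal/mol under the calculated value. A second calculation, at the more reliable ωB97M-V/def2-TZVP//B3LYP-D3(BJ)/def2-SVP and with each molecule at its lowest located minimum, gives this step a forward barrier of 84.5 kcal/mol.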